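`C1CC1[NH2+:1][BH3-:3].C[C:2](c1ncco1)=[O:6]>>C1CC1[NH:1][BH2:3].C[C@@H:2](c1ncco1)[OH:6]`

`C1CC1[NH2+:1][BH3-:3].C[C:2](C(F)F)=[O:6]>>C1CC1[NH:1][BH2:3].C[C@@H:2](C(F)F)[OH:6]`

One class holds both reactions shown: taken from left to right as drawn, either one is a transfer of two hydrogens from an amine borane to a carbonyl group.

The oxazol-2-yl member and the difluoromethyl member start from one and the same amine borane, in which the cyclopropyl ring stands on N1, N1 carries a formal positive charge and B3 a formal negative charge. Its partner on the left-hand side is in each case a ketone, with a methyl group and the varied group on the carbonyl carbon C2. The right-hand side holds a neutral boron-nitrogen compound and a secondary alcohol.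

Two bonds exist on the right-hand side that the left-hand side lacks: H1-O6 and H3-C2. Two bonds of the left-hand side are gone: H1-N1 and B3-H3. C2-O6, drawn double on the left, drops to a single bond.

The one group that is changed is the substituent on C2. In the oxazol-2-yl member it is an oxazole ring, bonded to C2 through the ring carbon that lies between the ring oxygen and the ring nitrogen. In the difluoromethyl member it is a carbon bearing two fluorines and one hydrogen. On both sides of both reactions this group sits directly on C2, an atom whose bonds change.

The structures of reactants and products were optimised once, at B3LYP-D3(BJ)/def2-SVP, and both levels use them; two reaction energies within 1.0 kcal/mol of each other are too close to call; otherwise the more negative one is named as the lower; one definition serves both members: right-hand side less left-hand side, taken between the separate, relaxed molecules of the two sides; gas phase and electronic energy are common to the four reaction energies.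

The reaction energies at M06-2X/def2-TZVP are -23.4 kcal/mol (the oxazol-2-yl member) and -28.4 kcal/mol (the difluoromethyl member); the difference comes to 5.0 kcal/mol, and the lower value belongs to the difluoromethyl member.

For the reaction energy at ωB97M-V/def2-TZVP the calculation returns -21.5 kcal/mol for the oxazol-2-yl member and -25.9 kcal/mol for the difluoromethyl member; the difference comes to 4.4 kcal/mol, and the lower value belongs to the difluoromethyl member.

Run the difluoromethyl member's reaction forwards and the oxazol-2-yl member's backwards, on paper: the energy of that exchange is the difluoromethyl member's reaction energy less the oxazol-2-yl member's.

The oxazol-2-yl member's reaction energy shifts by +1.9 kcal/mol between M06-2X/def2-TZVP and ωB97M-V/def2-TZVP; the difluoromethyl member's shifts by +2.5 kcal/mol; the difference was -5.0 kcal/mol and becomes -4.4 kcal/mol: a change of 0.6 kcal/mol.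

Within the class (271 counted pairs from 249 reactions), the median sizes are 2.3 kcal/mol for the shift of a reaction energy and 0.1 kcal/mol for the change of a difference; in eight pairs out of ten the change stays at 0.3 kcal/mol or less; a lower member is named at M06-2X/def2-TZVP in 196 pairs; at ωB97M-V/def2-TZVP that member stays lower in 191, gives way in none, and the call is too close in 5; this pair is part of that count.

On a further pair from this class, take the difference at ωB97M-V/def2-TZVP to be its value at M06-2X/def2-TZVP: within 0.3 kcal/mol of that value eight times out of ten; the ranking is kept in 191 of 196 ranked pairs; the 0.1 kcal/mol of a difference compares with 2.3 kcal/mol for a reaction energy on its own: at least double; agreement between the two settings is counted; the accuracy of either level is a separate matter.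

This pair's own difference changes by 0.6 kcal/mol between the two settings, outside the rule's 0.3 kcal/mol; the ranking is the same both times: the difluoromethyl member lies lower at M06-2X/def2-TZVP and at ωB97M-V/def2-TZVP.

How often such an estimate holds was counted on some computed cases of the class; for further cases it may hold less often.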